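`C[C:8]1=[C:9](OC(F)(F)F)[C@H:6]2CC[C@@H:4]1[C:2]2=[O:3]`

Read off the drawing, a methyl group sits on C8 and a trifluoromethoxy group, bound through its oxygen, sits on C9, and these two carbons stand next to the bridgehead carbons C4 and C6 in `C[C:8]1=[C:9](OC(F)(F)F)[C@H:6]2CC[C@@H:4]1[C:2]2=[O:3]>>C[C:8]1=[CH:4]CC[CH:6]=[C:9]1OC(F)(F)F.[C-:2]#[O+:3]`.

The step drawn here, read from left to right, is a cheletropic loss of carbon monoxide from a cyclic ketone to a diene.

What is the reactant? It is a bicyclic ketone with seven ring carbons. C4 and C6 are its two bridgeheads, and each bears one hydrogen. Three bridges link them: the carbonyl carbon C2 alone, the pair C8 and C9 joined by a double bond, and a pair of unsubstituted methylene groups. O3 stands on C2, and C2 has no substituent beyond O3, C4 and C6. Both C4 and C6 are drawn as stereocentres. A six-membered carbon ring runs through C4, C8, C9, C6 and the two methylene groups, and C2 spans it.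

Which bonds break? Two of them: C6-C2 and C4-C2 break in the same step. These are the two links between the carbonyl carbon and the rest of the molecule, so C2 leaves with O3 as a molecule of two atoms. C2-O3, a double bond in the ketone, is drawn as a triple bond in carbon monoxide, with a formal negative charge on C2 and a formal positive charge on O3.

What is new in the ring left behind? C6-C9 rises to a double bond, C8-C4 rises to a double bond, and C9-C8 drops to a single bond. The six-membered ring is now a conjugated diene with no stereocentre. C4 and C6 are the ends of that diene, each with one hydrogen, and its inner carbons C8 and C9 bear the methyl and trifluoromethoxy groups.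

Counted from the reactant at its lowest located minimum: electronic energies, gas phase, geometries from B3LYP-D3(BJ)/def2-SVP throughout.

From B3LYP-D3(BJ)/def2-SVP to B3LYP-D3(BJ)/def2-TZVP this step's barrier goes from 34.4 kcal/mol to 31.0 kcal/mol: by -3.4 kcal/mol.

That move has a median of -3.5 kcal/mol in its class (378 steps computed alike) and runs from -4.0 kcal/mol to -2.7 kcal/mol in eight of ten: this step lies inside that span.

What to allow for on a next step of this class computed alike: 0.8 kcal/mol around the barrier at B3LYP-D3(BJ)/def2-SVP with the class's median added, as in eight of ten or more of these steps.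

Tried on this step: 30.9 kcal/mol expected, 31.0 kcal/mol found at B3LYP-D3(BJ)/def2-TZVP: off by 0.1 kcal/mol, inside the allowance.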